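As drawn, the reactant `[H]/N=[CH:1]/[O:3][C:4](N)=[C:8](C)C` carries an imine carbon, C1, bonded to the oxygen O3. That oxygen sits on C4, which also bears an amino group and is doubly bonded to C8. C8 holds two methyl groups. In the product `[H]/N=[CH:1]/[C:8](C)(C)[C:4](N)=[O:3]` the imine carbon has moved from O3 to C8. C8-C1 forms and C1-O3 breaks. C4-O3 rises to a double bond, and C4-C8 drops to a single bond. The reacting atoms C1, O3, C4 and C8 make up a ring of four atoms at the transition state. C8 ends with four carbon neighbours, and C4 becomes the carbonyl carbon of an amide.

What would one expect from these structures alone? The forecaster reasoned that a shift of this kind has no favourable cyclic orbital arrangement and should be costly. It reasoned that the amino group on C4 would push electron density onto C8 and would steady a partial positive charge at C4. The imine nitrogen was thought to be able to take up density as C1 is attacked. The forecaster pictured a path with charge separation, in which the bond from C1 to oxygen would lengthen first and C8 would close on C1 only afterwards. It thought that the step should release energy and that this would pull the transition state back toward the reactant side. The forecaster concluded that this pull and the delayed closure would leave the transition state midway. The two changes were expected to be staggered enough to appear as two stages through one saddle.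

Two conventions are needed to follow the path. On the energies, barriers are counted from the minimum at the reactant end of the path; unless something else is named they are given in electronic energy, in the gas phase, at B3LYP-D3(BJ)/def2-SVP. On the bonding, the bond orders are of Wiberg's kind, in the IAO basis and the charges are IAO charges.

The place to look at the reactant end is the gap between C8 and the imine carbon, beside the carbon-oxygen link that still carries that carbon: at 1% of the stretch of the path in which the bonds change the electronic energy at B3LYP-D3(BJ)/def2-SVP in the gas phase is 15.2 kcal/mol above the minimum at the reactant end of the path, with C8-C1 at 2.59 Å (bond order 0.04), C1-O3 at 1.39 Å (0.96).

The same two contacts are then worth inspecting at the top of the profile. There, at 57% of that stretch the energy is 41.4 kcal/mol, with C8-C1 at 2.02 Å (bond order 0.46), C1-O3 at 1.65 Å (0.60). This point is the saddle itself, for the transition state lies at 57% of the stretch of the path in which the bonds change. Regarding that location, the blind forecast that the transition state would be central holds: judged by how far the bond changes have come, the transition state is central.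

How are the two bond changes distributed along the way? In the calculation C8-C1 is half changed at 58% of the stretch of the path in which the bonds change, and C1-O3 is half changed at 60% of that stretch. As to their sequence, the blind forecast that C1-O3 would change before C8-C1 along the path stays open: the calculation does not settle it. The forecast that the path would run in two stages does not hold: along the path the bonds change in one stage.

There remains the height of the climb. The path's own profile yields a barrier of 41.4 kcal/mol in electronic energy above the minimum at the reactant end of the path at B3LYP-D3(BJ)/def2-SVP in the gas phase. A single-point energy on the same geometries gives a barrier of 42.2 kcal/mol in electronic energy above the minimum at the reactant end of the path at ωB97M-V/def2-TZVP//B3LYP-D3(BJ)/def2-SVP in the gas phase. On the height, the blind forecast of 38.0 kcal/mol for the barrier in electronic energy above the minimum at the reactant end of the path at B3LYP-D3(BJ)/def2-SVP in the gas phase lies 3.4 kcal/mol under the calculated value.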